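Let's begin with the groups on and next to the reacting atoms, so look at the reaction as drawn: `C[CH:3](C)[NH:4][C:1](N)(N)[CH3:9]>>C[C:3](C)=[NH+:4][C-:1](N)N.[CH4:9]`. Steps of two public data sets, computed anew, with the same pattern of forming, breaking and order-changing bonds between the same elements make up its class. What do you have on the left? One neutral, open-chain molecule with three nitrogen atoms in it. What sits on C1? Four groups: two amino groups, the methyl carbon C9 and N4, which leaves C1 with no hydrogen of its own. And on C3? Two methyl groups, the hydrogen H3 and again N4. So N4 stands between the two carbons that matter here: it links C1 to C3 and bears one hydrogen. Now walk along the chain from H3, and you pass C3, N4 and C1 on your way to C9. Which bonds have to change? Two bonds break, C3-H3 and C1-C9, and one new bond forms, C9-H3. So C9 is lost from C1, and H3 is lost from C3 and ends up on C9. Which hydrogen travels, then? H3 goes from one carbon to another, while the hydrogen on N4 stays where it is drawn. What about the remaining groups? The amino groups on C1 and the methyl groups on C3 keep their bonds on both sides of the arrow. And what is new on the right? Methane, `C`, has split off, and in the other product, `C[C:3](C)=[NH+:4][C-:1](N)N`, a double bond joins C3 to N4, N4 bears a formal positive charge, and C1, now holding its two amino groups and N4, bears a formal negative charge. Gas phase, electronic energies, barriers from the minimum at the reactant end of the path; the geometries come from B3LYP-D3(BJ)/def2-SVP. From B3LYP/def2-SVP to B3LYP-D3(BJ)/def2-SVP this step's barrier goes from 69.4 kcal/mol to 69.3 kcal/mol: by -0.1 kcal/mol. Eight of ten of the 79 steps of its class computed alike show a move between -0.6 kcal/mol and +0.7 kcal/mol, with a median of -0.2 kcal/mol: this step lies inside that span. A small median move, -0.2 kcal/mol: what counts on a next step of this class computed alike is the allowance, 0.9 kcal/mol around the barrier at B3LYP/def2-SVP with the median added: it held in eight of ten or more of these steps. On this step itself 69.4 kcal/mol with the median added gives 69.2 kcal/mol, 0.1 kcal/mol from the 69.3 kcal/mol at B3LYP-D3(BJ)/def2-SVP: within that allowance; with nothing added the two barriers lie 0.1 kcal/mol apart; this step is itself among the 79 steps counted. On the same geometries the more reliable ωB97M-V/def2-TZVP gives this step a barrier of 79.6 kcal/mol.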